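The first thought on seeing `N#Cc1ccc([N:3]=[N+:4]=[N-:7])cc1.CO[CH:6]=[CH2:5]>>CO[C@@H:6]1[N:7]=[N:4][N:3](c2ccc(C#N)cc2)[CH2:5]1` is a simple one: two molecules go in and one five-membered ring comes out. The step drawn here, read from left to right, is a 1,3-dipolar cycloaddition of an azide to an alkene. Partner A is `N#Cc1ccc([N:3]=[N+:4]=[N-:7])cc1`, which bears N3, N4 and N7, and partner B is `[CH2:5]=[CH:6]OC`, which bears C5 and C6. Read off the drawing, N3 carries the aryl ring with the cyano group at its far end, C6 carries the methoxy group, and C5 is the bare methylene end of the double bond. Two bonds form, N3-C5 and N7-C6, and the new ring holds N3, N4, N7, C6 and C5. C5-C6 drops to a single bond, N3-N4 drops to a single bond, and the product as drawn has a double bond between N4 and N7.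

The forecaster reasoned that the cyano group would drain electron density from partner A and lower its empty orbital. It expected the methoxy group to raise the filled orbital of partner B and concentrate it on C5. The main interaction should then be partner B donating into partner A, and the forecaster concluded that the barrier would come out lower than for a plain alkene meeting a plain aryl azide. The same orbitals should set the two distances at the transition state. The forecaster mistakenly reasoned that the empty orbital would be largest at N3, though in an azide it is larger at the terminal nitrogen, N7, and on that mistaken premise expected N3-C5 to come in close. It expected N7-C6 to stay noticeably longer, because C6 should develop partial positive character that the azide end would approach only loosely. The forecaster judged that the transition state should be early, given the barrier it had in mind and a strongly exothermic ring closure.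

Now to the calculation, with geometry ahead of energy. The path runs in one stage, and its saddle point has a single imaginary frequency of 370i cm-1. N3-C5 makes up 41% of the stretching of the two forming bonds in the imaginary mode, while N7-C6 makes up 59% of the stretching of the two forming bonds in the imaginary mode. Take the nitrogen bearing the aryl ring and the methylene end: the optimised structure has N3-C5 at 2.13 Å at the transition state. The forecast of 2.05 Å for N3-C5 turned out 0.08 Å too short, which counts as a hit. The other new bond, at the carbon bearing the methoxy group, comes out with N7-C6 at 2.16 Å. The forecast of 2.40 Å for N7-C6 turned out 0.24 Å too long. For scale, the product ring has N3-C5 at 1.46 Å at the product end of the path and N7-C6 at 1.49 Å.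

Distances alone leave open how far the bonding has come, and that needs a word on terms: the bond orders are of Wiberg's kind, in the IAO basis and the charges are IAO charges, at B3LYP-D3(BJ)/def2-SVP. The bond order of N3-C5 at the transition state, 0.34, and that of N7-C6, 0.34, are about the same. Of the bonds already in place, the saddle point has C5-C6 with a bond order of 1.48 at the transition state, N3-N4 with a bond order of 1.37 and N4-N7 with a bond order of 2.07. N3-C5 has made 35% of its change in bond order, and N7-C6 has made 36% of its change in bond order. The two forming bonds have made 35% of their change in bond order on average. The blind forecast that the transition state would be early holds: this is an early transition state. Between the two molecules, partner A has taken up 0.15 e of charge at the transition state, and partner B has given up 0.15 e of charge at the transition state.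

What remains is energy, both for the step as a whole and for the climb that a chemist has to pay for. What follows is electronic energy at ωB97M-V/def2-TZVP on geometries from B3LYP-D3(BJ)/def2-SVP in the gas phase, with each barrier counted from the separated molecules, wherever nothing else is named. Overall the step has a reaction energy of -30.1 kcal/mol between the separate, relaxed molecules of the two sides, in electronic energy at ωB97M-V/def2-TZVP//B3LYP-D3(BJ)/def2-SVP in the gas phase. The climb to the saddle point is a barrier that comes to 23.3 kcal/mol above the separated molecules, in electronic energy at ωB97M-V/def2-TZVP//B3LYP-D3(BJ)/def2-SVP in the gas phase. The blind forecast of 17.0 kcal/mol for the barrier in electronic energy above the separated molecules at ωB97M-V/def2-TZVP//B3LYP-D3(BJ)/def2-SVP in the gas phase turned out 6.3 kcal/mol too low.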